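Bonds to make, reading `C/[N:3]=[N+:6](\C)[N-:7]C(=O)C(F)(F)F.CC[C:2]#[CH:5]>>CC[C:2]1=[CH:5][N:3](C)[N:6](C)[N:7]1C(=O)C(F)(F)F`: N3-C5 and N7-C2, two new bonds. Nothing breaks outright as drawn. N3-N6 drops to a single bond and C5-C2 drops to a double bond. N6-N7 is drawn single on both sides, so the drawing gives it no change.

Who is who. The left-hand molecule is an open chain of three nitrogens, N3, N6 and N7. N3 carries a methyl group and is doubly bonded to N6. N6 carries the second methyl group and the formal plus charge. N7 carries the formal minus charge and the trifluoroacetyl group. In the alkyne, C5 is the terminal carbon with its hydrogen, and C2 carries the ethyl group. So the two ends of the nitrogen chain go to the two alkyne carbons: N3 to C5, N7 to C2. The ring that results holds five atoms, N3, N6, N7, C2 and C5, with a double bond between C2 and C5 and no formal charges left in the drawing. The ethyl group stays on C2, the trifluoroacetyl group on N7, and the methyl groups on N3 and N6.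

The step drawn here, read from left to right, is a 1,3-dipolar cycloaddition of an azimine to an alkyne.

A note to self for everything below: what follows is electronic energy at B3LYP-D3(BJ)/def2-SVP in the gas phase wherever nothing else is named, with each barrier counted from the complex of the two partners. Also, the bond orders are of Wiberg's kind, in the IAO basis.

Bonds to watch along the path: N3-C5 and N7-C2. 2% into the stretch of the path in which the bonds change, the electronic energy at B3LYP-D3(BJ)/def2-SVP in the gas phase stands at 5.9 kcal/mol above the complex of the two partners; N3-C5 is 2.53 Å long (bond order 0.07), N7-C2 is 2.68 Å long (0.05).

Where does the transition state lie? The transition state lies at 41% of the stretch of the path in which the bonds change, and judged by how far the bond changes have come, the transition state is early.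

How high does it stand? In the calculation the climb comes to a barrier of 13.0 kcal/mol in electronic energy above the complex of the two partners at B3LYP-D3(BJ)/def2-SVP in the gas phase. Beside it stands a barrier of 17.3 kcal/mol in electronic energy above the complex of the two partners at ωB97M-V/def2-TZVP//B3LYP-D3(BJ)/def2-SVP in the gas phase.

How many stages does the path have? The path has a single stage.

Back to N3-C5 and N7-C2. 50% into the stretch of the path in which the bonds change, the electronic energy at B3LYP-D3(BJ)/def2-SVP in the gas phase stands at 11.6 kcal/mol above the complex of the two partners; N3-C5 is 1.94 Å long (bond order 0.53), N7-C2 is 2.16 Å long (0.37). The point at 50% of that stretch is not the path's end: its energy stands 62.9 kcal/mol above the minimum at the product end of the path. For the whole step the calculation gives a -51.3 kcal/mol reaction energy in electronic energy between the minima at the two ends of the path at B3LYP-D3(BJ)/def2-SVP in the gas phase.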